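`[CH:1]#[N+:7][CH2-:8].C[C:2](C)=[CH:6]C1CC1`

What happens to this ring closure when the hydrogen on C1 is replaced by a methyl group?

The whole difference sits on C1: the hydrogen member has a hydrogen there, the methyl member a methyl group. The hydrogen member is drawn as `[CH:1]#[N+:7][CH2-:8].C[C:2](C)=[CH:6]C1CC1>>C[C:2]1(C)[CH2:8][N:7]=[CH:1][C@@H:6]1C1CC1`. The methyl member starts from `C[C:1]#[N+:7][CH2-:8]` and the same alkene, `C[C:2](C)=[CH:6]C1CC1`. In the first partner C1 is bonded to N7 and N7 to C8, with a formal positive charge on N7 and a formal negative charge on C8. The alkene has two methyl groups on C2 and a cyclopropyl ring on C6. Two bonds form, C1-C6 and C8-C2, while C6-C2 drops to a single bond and C1-N7 goes from a triple to a double bond. The product holds a five-membered ring. C1, the atom carrying the varied group, is itself one that gains a bond.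

How high is the barrier in each member? What happens at C1-C6, the bond at that atom? And what happens at C8-C2, at the other end of the partner?

For the energies, here the level is ωB97M-V/def2-TZVP//B3LYP-D3(BJ)/def2-SVP in the gas phase, energies are told in electronic energy and a barrier is measured from the separated molecules, save where something else is named. In the calculation, from the hydrogen member to the methyl member the barrier in electronic energy above the separated molecules at ωB97M-V/def2-TZVP//B3LYP-D3(BJ)/def2-SVP in the gas phase goes down by 1.6 kcal/mol, from 12.2 kcal/mol to 10.6 kcal/mol.

Before the bonds, a word on terms: by bond order is meant the Wiberg bond order in the IAO basis, at B3LYP-D3(BJ)/def2-SVP. Start with C1-C6, the new bond on the atom that carries the group. Across the pair, the two members are about the same in the C1-C6 distance, the mean share of their change in bond order that the two forming bonds have made and the synchronicity, all at the transition state. Then comes C8-C2, the new bond at the other end of the partner, and here C8-C2 at the transition state of the hydrogen member, 2.44 Å, is shorter than that bond at the transition state of the methyl member, 2.50 Å. Within each member, C1-C6 at the transition state of the hydrogen member, 2.41 Å, and C8-C2, 2.44 Å, are about the same, while C1-C6 at the transition state of the methyl member, 2.41 Å, is shorter than C8-C2, 2.50 Å.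

How far has each bond come by bond order? C8-C2 and C1-C6 are about equally far along at the transition state of the hydrogen member, and C8-C2 and C1-C6 are about equally far along at the transition state of the methyl member. Where do these saddle points sit on the path? The transition state is early in both members.

Where does the step end? The reaction energy in electronic energy between the separate, relaxed molecules of the two sides at ωB97M-V/def2-TZVP//B3LYP-D3(BJ)/def2-SVP in the gas phase for the hydrogen member, -74.3 kcal/mol, is higher than that for the methyl member, -76.8 kcal/mol.

For a second view of the two barriers, the barrier in electronic energy above the separated molecules at B3LYP-D3(BJ)/def2-SVP in the gas phase for the methyl member, 7.6 kcal/mol, is lower than that for the hydrogen member, 9.6 kcal/mol.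

And the C8-C2 distance at the transition state, does it go along with the barrier here?

In this pair the lower barrier in electronic energy above the separated molecules at ωB97M-V/def2-TZVP//B3LYP-D3(BJ)/def2-SVP in the gas phase goes with the longer C8-C2 distance at the transition state.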